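The question is which bonds change, and between which labelled atoms, when this diazo compound meets this thioketone, and what the computed barrier of the step comes to. The reaction as drawn is `C[C:2](C#N)=[N+:5]=[N-:6].C1CC[C:8](=[S:7])CC1>>C[C@@:2]1(C#N)[N:5]=[N:6][C:8]2(CCCCC2)[S:7]1`, where C2 of the diazo compound bears a methyl group and a cyano group, N5 beside it carries the formal plus charge and N6 the formal minus charge, while C8 of cyclohexanethione stands in a ring of six carbons, with two methylene groups beside it and S7 double-bonded to it. The step drawn here, read from left to right, is a 1,3-dipolar cycloaddition of a diazo compound to a thiocarbonyl group. Two bonds form: C2-S7 joins the substituted carbon of the diazo compound to the sulfur, and N6-C8 joins the terminal nitrogen to the thiocarbonyl carbon. C2-N5 drops to a single bond, and S7-C8 drops to a single bond. N5 and N6 carry no formal charge in the product `C[C@@:2]1(C#N)[N:5]=[N:6][C:8]2(CCCCC2)[S:7]1`. Its new ring has five atoms, and C8 is the spiro atom shared with the ring of six carbons. In the product, C2 bears S7, N5, the methyl group and the cyano group, and it is drawn with a defined configuration. The level is B3LYP-D3(BJ)/def2-SVP throughout, and the kind of energy is electronic; a barrier is counted from the separated molecules; the structures are the gas-phase ones throughout, and a solvent model is laid on them in single-point calculations. This step has a barrier of 6.2 kcal/mol in a conductor-like polarizable continuum model of acetonitrile and one of 6.3 kcal/mol in the SMD (solvation model based on density) continuum model of acetonitrile; that makes a shift of +0.1 kcal/mol. Across the 48 steps counted in this class, the shifts centre on a median of -0.6 kcal/mol, with eight of ten inside -0.9 kcal/mol to -0.1 kcal/mol; this step is one of the counted; it lies above that span. As for a further step of this class, the estimate of the barrier in the SMD model of acetonitrile is the value in the conductor-like model of acetonitrile less 0.6 kcal/mol, in most cases within 0.5 kcal/mol, the farthest that the span runs from its median; the margin speaks of the shift alone and leaves open whether either model is right; more than half of the median shift is margin here (0.5 kcal/mol of 0.6 kcal/mol): the direction carries to a further step, the size much less so. Worked through for this step, 6.2 kcal/mol less 0.6 kcal/mol equals 5.6 kcal/mol; the calculation in the SMD model of acetonitrile gives 6.3 kcal/mol, and that leaves 0.7 kcal/mol, outside the margin; had nothing been taken off, only 0.1 kcal/mol would lie between the two: this step is served better without the rule.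

How often such an estimate holds was counted on some computed cases of the class; for further cases it may hold less often.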